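How high is the barrier of the step `CC(=O)O[C:9](/[CH:4]=[CH:2]/COC[CH:3]=[CH2:5])=[CH2:6]>>CC(=O)O[C:9]1=[CH:4][C@H:2]2COC[C@@H:3]2[CH2:5][CH2:6]1`, and what does that height become in each kind of energy?

C9 bears the acetyloxy group and a double bond to the methylene end C6, and it is singly bonded to C4, which is double-bonded to C2. A tether of methylene, ether oxygen and methylene links C2 to C3, and C3 is double-bonded to the terminal carbon C5. As drawn, from left to right, this step is an intramolecular Diels-Alder reaction. Two bonds form, C2-C3 and C6-C5. C4-C9 rises to a double bond, while C2-C4, C9-C6 and C3-C5 each drop to a single bond. The product `CC(=O)O[C:9]1=[CH:4][C@H:2]2COC[C@@H:3]2[CH2:5][CH2:6]1` holds a six-membered ring fused to a five-membered ring containing the ether oxygen. The path treated here has a trans ring fusion at C2-C3.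

The forecaster reasoned that the alkene carried no electron-withdrawing group and that the acyloxy diene gave only a mild electronic push. The forecaster judged that the short tether must twist awkwardly to reach trans fusion and that the barrier should lie near the upper end for this type of ring closure. The forecaster thought that exchanging pi bonds for new single bonds should be strongly downhill and that the trans-fused rings and the enol ester alkene should reduce the gain.

Unless the sentence names something else, read every energy as electronic energy at ωB97M-V/def2-TZVP on geometries from B3LYP-D3(BJ)/def2-SVP in the gas phase and every barrier as measured from the reactant at its lowest located minimum. The calculation gives a 24.8 kcal/mol barrier in electronic energy above the reactant at its lowest located minimum at ωB97M-V/def2-TZVP//B3LYP-D3(BJ)/def2-SVP in the gas phase. The blind forecast of 28.0 kcal/mol for the barrier in electronic energy above the reactant at its lowest located minimum at ωB97M-V/def2-TZVP//B3LYP-D3(BJ)/def2-SVP in the gas phase was 3.2 kcal/mol too high.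

With zero-point energy included, the step has a 25.4 kcal/mol barrier in electronic energy with zero-point energy above the reactant at its lowest located minimum at ωB97M-V/def2-TZVP//B3LYP-D3(BJ)/def2-SVP in the gas phase. Enthalpy brings a 24.2 kcal/mol barrier in enthalpy above the reactant at its lowest located minimum at ωB97M-V/def2-TZVP//B3LYP-D3(BJ)/def2-SVP in the gas phase. Free energy brings a 28.0 kcal/mol barrier in free energy (harmonic, 1 atm) above the reactant at its lowest located minimum at ωB97M-V/def2-TZVP//B3LYP-D3(BJ)/def2-SVP in the gas phase. Treating the low modes after Grimme yields a 27.3 kcal/mol barrier in free energy (low modes after Grimme, 1 atm) above the reactant at its lowest located minimum at ωB97M-V/def2-TZVP//B3LYP-D3(BJ)/def2-SVP in the gas phase.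

The standard state of a free energy is the reference pressure or concentration at which each species is taken to stand. On the molar standard state, the harmonic treatment yields a 28.0 kcal/mol barrier in free energy (harmonic, 1 M) above the reactant at its lowest located minimum at ωB97M-V/def2-TZVP//B3LYP-D3(BJ)/def2-SVP in the gas phase. The treatment after Grimme on that same state yields a 27.3 kcal/mol barrier in free energy (low modes after Grimme, 1 M) above the reactant at its lowest located minimum at ωB97M-V/def2-TZVP//B3LYP-D3(BJ)/def2-SVP in the gas phase.

The step ends with a reaction energy of -36.2 kcal/mol in electronic energy between the minima at the two ends of the path at B3LYP-D3(BJ)/def2-SVP in the gas phase. The path also has a reaction energy of -40.2 kcal/mol in electronic energy between the minima at the two ends of the path at ωB97M-V/def2-TZVP//B3LYP-D3(BJ)/def2-SVP in the gas phase. The step further shows a reaction energy of -38.8 kcal/mol in electronic energy between the reactant and the product, each at its lowest located minimum at ωB97M-V/def2-TZVP//B3LYP-D3(BJ)/def2-SVP in the gas phase. The blind forecast of -33.0 kcal/mol for the reaction energy in electronic energy between the reactant and the product, each at its lowest located minimum at ωB97M-V/def2-TZVP//B3LYP-D3(BJ)/def2-SVP in the gas phase was 5.8 kcal/mol too high.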